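`c1ccc[c:2]([C@@H:9]2[CH2:4][CH2:6][N:7](Cc3cnccc3)[C@H:5]([C@H:3]2[C:8](=O)O)[c:1]2ccccc2)c1CC`

I begin with what hangs on the ring. A phenyl sits on C5. A carboxylic acid sits on C3. An ortho-ethylphenyl sits on C9. A pyridylmethyl arm sits on N7. Here is the whole molecule: `c1ccc[c:2]([C@@H:9]2[CH2:4][CH2:6][N:7](Cc3cnccc3)[C@H:5]([C@H:3]2[C:8](=O)O)[c:1]2ccccc2)c1CC`. I read the moving part off it. It is the ring itself, C4-C6-N7-C5-C3-C9. What happens here is a piperidine ring moving out of its chair. The chair is the one in which C1 on C5 is axial, C8 on C3 is equatorial and C2 on C9 is equatorial. Energies and coordinates were computed with OrbMol v2, which is a neural network potential.

The forecaster began from a lightly strained cyclohexane and planned to adjust for the substituents. The phenyl C1 on C5 was taken to press on the axial hydrogens at C9 and C6, and the move toward a twist form was thought to let it swing outward, relieving some strain and pulling down both the barrier and the end energy. Against this, the forecaster reasoned that twisting the C3-C9 bond would disturb the neighbouring acid and ortho-ethylphenyl groups, pushing one toward a flagpole-like position and giving back part of the gain. N7 was seen as a soft hinge that could shift its pyridylmethyl arm and ease the path a little. Any contact of the acid hydroxyl with N7 or the face of the phenyl ring was judged likely to survive the twist, with little net change. The forecaster settled on a barrier a little under that of the parent ring and a somewhat reduced end energy.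

Now I look at the calculation. From the chair the ring moves to a twist-boat. In the chair the total pucker of the ring is 0.50 Å, at the saddle point 0.52 Å, in the twist-boat 0.76 Å. In the chair the total of the bond angles around N7 is about 350°, at the saddle point 351°, in the twist-boat about 340°. The potential approximates ωB97M-V in def2-TZVPD. I turn to the energies. Barriers start from the starting form, in gas-phase electronic energy. I find a 6.4 kcal/mol barrier. The path was traced from a single initial conformer. For the barrier the forecast came to 9.5 kcal/mol, 3.1 kcal/mol too high. The end lies 1.0 kcal/mol below the start. The forecast of 4.0 kcal/mol for end minus start turned out 5.0 kcal/mol too high. From the twist-boat, the climb takes 7.4 kcal/mol for the reverse step. A chair with an axial group need not be the lower of the ring's two chairs. This is the first leg of a ring inversion; the way on to the other chair was not computed.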